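`O1[CH2:4][CH:9]1[OH:6].C[CH:8]=[O:7]`

Take the ring of six reacting atoms at the saddle point, C4, C9, O6, H6, O7 and C8, and set the reaction beside it: `O1[CH2:4][CH:9]1[OH:6].C[CH:8]=[O:7]>>C[CH:8]([OH:7])[CH2:4]O[CH:9]=[O:6]`. In this step a carbon-carbon bond forms, a hydrogen-oxygen bond forms, a carbon-carbon bond breaks, a hydrogen-oxygen bond breaks, a carbon-oxygen single bond becomes a double bond and a carbon-oxygen double bond becomes a single bond; the steps of its class, steps that start from two molecules, taken from a public data set and computed anew, all share this pattern of bonds between the same elements. Membership goes by the changing bonds and by which of them share an atom, not by what else the molecules bear; the largest member has 10 non-hydrogen atoms.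

What are the two molecules? The one on the left is an epoxide, a three-membered ring of one oxygen and two carbons. You find C4 there as the methylene carbon of the ring. C9 is the other ring carbon, and it bears one hydrogen and the hydroxyl group made of O6 and H6. The partner is acetaldehyde: C8 is its carbonyl carbon, with a methyl group and a hydrogen on it, and O7 is its carbonyl oxygen.

Which bonds change? Take the carbon skeleton: C9-C4 breaks, which opens the epoxide, and C4-C8 forms. Now take the hydrogen: O6-H6 breaks and H6-O7 forms. That leaves the two carbon-oxygen bonds: C9-O6 rises to a double bond, and C8-O7 drops to a single bond.

And what is new in the product? C8 now bears a hydroxyl group, made of O7 and the former H6, and a bond to C4. C9 has become the formyl carbon of a formate ester, and its oxygen O6 is the carbonyl oxygen.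

Measured from the separated molecules, the two barriers share one level, B3LYP-D3(BJ)/def2-SVP, which also gave geometries and harmonic frequencies; each gas counts as ideal, 1 atm, 298.15 K; in this class two molecules meet at the saddle point. Three terms lead from the electronic barrier to the free energy of activation: zero-point energy, thermal enthalpy, and minus the temperature times the entropy, each as a change. For this step the calculation gives 25.0 kcal/mol in electronic energy and 37.3 kcal/mol in free energy: its correction is +12.3 kcal/mol. At the saddle point the two partners travel and tumble as one body; the free motion that is lost shows in the entropy term, +13.7 kcal/mol by itself. 109 of this class's steps give a median correction of +10.8 kcal/mol; their middle four fifths span +9.4 kcal/mol to +12.7 kcal/mol; the step told here lies inside that range. To estimate a further step of this class, add 10.8 kcal/mol to its electronic barrier and expect to be within 1.9 kcal/mol, as for at least four in five counted steps. On this step the rule predicts 35.8 kcal/mol, the calculation finds 37.3 kcal/mol, 1.5 kcal/mol away, inside the margin. On the same geometries the more reliable ωB97M-V/def2-TZVP gives this step an electronic barrier of 32.1 kcal/mol.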